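Notes to self on the rearrangement `CC(O)(O)[C:8]1([OH:3])[O:1][CH:9]1O>>CC(O)(O)[C:8](=[O:1])[CH:9](O)[OH:3]`. Start with what is drawn. The reactant `CC(O)(O)[C:8]1([OH:3])[O:1][CH:9]1O` is a three-membered ring made of C8, O1 and C9. C8 carries the hydroxyl O3 and a side-chain carbon that bears a methyl group and two hydroxyls of its own. C9 carries a hydrogen and a hydroxyl. In the product `CC(O)(O)[C:8](=[O:1])[CH:9](O)[OH:3]` the ring is gone. C9-O1 breaks, C8-O3 breaks, C9-O3 forms, and C8-O1 rises to a double bond. The hydroxyl O3 moves over to the neighbouring carbon, and C9 ends with two hydroxyls. The reacting atoms C8, O1, C9 and O3 make a ring of four atoms at the transition state.

What would one guess from the drawing alone? The forecaster reasoned that the hydroxyl already on C9 could steady positive charge at that carbon. It reasoned that the ring bond C9-O1 should therefore give way first. The forecaster thought that O3 would swing across to C9 only once C9 had become short of electrons. It expected a single transition state with ring opening ahead and migration behind, so the path should run in two stages. On the height, the forecaster argued that there would be partial charge build-up with nothing around to assist, while ring opening and the new carbonyl should help. On the position, the forecaster pictured O3 already bridging while the ring bond was largely gone, and it guessed a central transition state.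

Two conventions before any numbers. For the bonds, by bond order is meant the Wiberg bond order in the IAO basis. For the energies, what follows is electronic energy at B3LYP-D3(BJ)/def2-SVP in the gas phase wherever nothing else is named, with each barrier counted from the minimum at the reactant end of the path.

Now walk the path from the reactant end. The thing to watch is the ring bond at C9 against the two bonds of the migrating O3. Which of them moves at what place? For the ring bond, C9-O1 is half changed at 22% of the stretch of the path in which the bonds change. For the incoming bond, C9-O3 is half changed at 70% of that stretch. On the sequence: the blind forecast that C9-O1 would change before C9-O3 along the path holds: along the path C9-O1 changes before C9-O3.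

Next, look at the middle of the stretch, where O3 stands between its two carbons: at 50% of the stretch of the path in which the bonds change the electronic energy at B3LYP-D3(BJ)/def2-SVP in the gas phase is 26.3 kcal/mol above the minimum at the reactant end of the path, with C9-O3 at 2.19 Å (bond order 0.19), C9-O1 at 2.30 Å (0.18), C8-O3 at 1.49 Å (0.77). Where is the top from there? The calculation says that the transition state lies at 57% of the stretch of the path in which the bonds change. On the position: the blind forecast that the transition state would be central holds: judged by how far the bond changes have come, the transition state is central. Within that geometry, C9-O1 is further along than C9-O3 at the transition state.

How high is the top? The calculation gives a barrier of 27.2 kcal/mol in electronic energy above the minimum at the reactant end of the path at B3LYP-D3(BJ)/def2-SVP in the gas phase. A single point on the same geometry gives a barrier of 29.9 kcal/mol in electronic energy above the minimum at the reactant end of the path at ωB97M-V/def2-TZVP//B3LYP-D3(BJ)/def2-SVP in the gas phase. On the height: the blind forecast of 35.0 kcal/mol for the barrier in electronic energy above the minimum at the reactant end of the path at B3LYP-D3(BJ)/def2-SVP in the gas phase came out 7.8 kcal/mol too high.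

Does the lead of the ring bond split the path into separate parts? On the shape: the blind forecast that the path would run in two stages does not hold: the path has a single stage.

Last, the product end, where the place to look is O3 on its new carbon and the distance it keeps from the old one: at 99% of the stretch of the path in which the bonds change the electronic energy at B3LYP-D3(BJ)/def2-SVP in the gas phase is -9.0 kcal/mol above the minimum at the reactant end of the path, with C9-O3 at 1.44 Å (bond order 0.89), C9-O1 at 2.40 Å (0.06), C8-O3 at 2.16 Å (0.10).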